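Looking at `C=[C:9](OC)[O:5][CH2:2][O:6]C`, the forecaster thought at once of a four-centre exchange in which C9 would swap one acetal oxygen for the other. Let us put the pictures side by side on the board. In the reactant, C9 carries a methylene group, a methoxy group and O5; O5 is bonded to C2, and C2 is bonded to O6, which bears a methyl group. In the products we have `[O:5]=[CH2:2]` and `C=[C:9](OC)[O:6]C`. C9-O6 forms. C9-O5 breaks. C2-O6 breaks. The four reacting atoms C9, O5, C2 and O6 make a ring of four at the saddle point.

Now the reasoning from the structures alone. The forecaster reasoned that C9 would carry the same kind of substituents on both sides. It reasoned that the two sides should therefore look almost like mirror images, with a reaction energy expected to be close to zero. The forecaster concluded that the transition state should sit centrally. It pictured a tight four-membered arrangement, and it expected both carbon-oxygen bonds at C9 to be stretched to a similar degree. The breaking bond was expected to be slightly the longer of the two. For the barrier, the forecaster argued that a small ring and the breaking of a strong carbon-oxygen single bond should be costly. It thought that the products would give little help in paying for it.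

We turn to the geometry of the saddle point. The calculation gives 1.79 Å for C9-O6 and 2.01 Å for C9-O5 and 1.54 Å for C2-O6 at the transition state. To ask how far each bond has come we need a convention: charges are IAO charges and bond orders are Wiberg bond orders in the IAO basis, at B3LYP-D3(BJ)/def2-SVP on the data set's geometries. At C9 the calculation gives a C9-O6 bond order of 0.47 at the transition state and a C9-O5 bond order of 0.33. On the shares of change at C9: C9-O6 has made 44% of its change in bond order, and C9-O5 has made 68% of its change in bond order. For the acetal side, C2-O6 has made 27% of its change in bond order. Over the ring as a whole, the three forming and breaking bonds have made 46% of their change in bond order on average. The charges at the two oxygens come out as a charge of -0.59 e on O5 and a charge of -0.29 e on O6.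

Now we need energies, and for those a convention as well: the level is B3LYP-D3/TZVP in the gas phase and the energies are given in electronic energy, unless something else is named; a barrier is counted from the reactant as the data set optimised it on its own. The energies are the RGD1 data set's own, at B3LYP-D3/TZVP; the set assigned the saddle point to this reaction with a trained classifier and reports no path followed from it at a DFT level; bond orders and charges are ours, at B3LYP-D3(BJ)/def2-SVP on the data set's geometries. For the forward direction the calculation gives a barrier of 66.7 kcal/mol in electronic energy at B3LYP-D3/TZVP in the gas phase (above the reactant as the data set optimised it on its own). Between the two sides it gives a reaction energy of 13.5 kcal/mol in electronic energy at B3LYP-D3/TZVP in the gas phase (between the molecules of the two sides, each as the data set optimised it on its own). At this level, and counted this way, the calculation puts the reaction further uphill than the forecaster's guess of close to zero. For the way back it gives a 53.2 kcal/mol reverse barrier in electronic energy at B3LYP-D3/TZVP in the gas phase (above the separate products, each as the data set optimised it on its own).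

Then we go through the guesses one at a time. On the forming bond at C9: the blind forecast of 1.92 Å for C9-O6 at the transition state came out 0.13 Å too long, which counts as a hit. On the breaking bond at C9: the forecast of 1.98 Å for C9-O5 came out 0.03 Å too short, which counts as a hit. On where the transition state sits: the blind forecast that the transition state would be central holds: this is a central transition state. On the height of the barrier: the blind forecast of 38.0 kcal/mol for the barrier in electronic energy at B3LYP-D3/TZVP in the gas phase (above the reactant as the data set optimised it on its own) came out 28.7 kcal/mol too low.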